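How high is the barrier for splitting this beta-lactam into two molecules?

Begin with the groups that sit on the reacting atoms in the drawing, `C[C:7]1(C)[CH2:6][C:2](=O)[N:4]1c1ccc([N+](=O)[O-])cc1>>C[C:7](C)=[CH2:6].O=[N+]([O-])c1ccc([N:4]=[C:2]=O)cc1`: a para-nitrophenyl group on N4, two methyl groups on C7, a carbonyl oxygen on C2 and two hydrogens on C6.

The step drawn here, read from left to right, is a [2+2] cycloreversion of a beta-lactam to an alkene and an isocyanate.

The beta-lactam is a four-membered ring, and its atoms run N4, C2, C6, C7 and back to N4. That makes N4-C2 the amide bond of the ring, while C6 is the one ring atom with hydrogens on it. C7 is a quaternary carbon, with four carbon and nitrogen neighbours and no hydrogen. N4 has no hydrogen either, and its three neighbours are C2, C7 and the benzene ring. On that benzene ring the nitro group stands para to N4. Its positive nitrogen and negative oxygen are the only formal charges in the drawing, and the molecule as a whole is neutral.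

One molecule enters and two leave, and two ring bonds break: C6-C2 breaks and C7-N4 breaks. These two bonds share no atom. C6-C7 rises to a double bond, which gives the alkene, with a methylene end at C6. N4-C2 rises to a double bond, which gives the isocyanate: C2 now bears double bonds to N4 and to its oxygen, and N4 now has two neighbours, C2 and the benzene ring.

In the steps of this class one molecule passes through the saddle point; either barrier is a height above the reactant at its lowest located minimum; energies, harmonic frequencies and geometries are from B3LYP-D3(BJ)/def2-SVP, the gas ideal, 1 atm, 298.15 K.

To reach a free energy of activation the electronic barrier is corrected for zero-point energy, for thermal enthalpy and, through minus the temperature times its change, for entropy.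

This step has an electronic barrier of 46.5 kcal/mol; in free energy it stands at 40.2 kcal/mol: a correction of -6.3 kcal/mol.

46 of this class's steps give a median correction of -3.9 kcal/mol; their middle four fifths span -4.8 kcal/mol to -2.3 kcal/mol; the step told here lies under that range.

A margin of 1.6 kcal/mol around the electronic barrier less 3.9 kcal/mol took in at least four in five of these steps: keep it for a further step.

The rule's answer for this step is 42.6 kcal/mol, the calculated barrier 40.2 kcal/mol; they part by 2.4 kcal/mol: outside the margin.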